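The labels on the reacting atoms of `C/[CH:6]=[N:7]\N.C[CH:2](O)[NH2:1]>>[H]/[N:1]=[C:2](\C)O.C[CH2:6][NH:7]N` name the bonds that have to be made and broken. A carbon-hydrogen bond forms, a hydrogen-nitrogen bond forms, a carbon-hydrogen bond breaks, a hydrogen-nitrogen bond breaks, a carbon-nitrogen single bond becomes a double bond and a carbon-nitrogen double bond becomes a single bond: this step and the other members of its class, steps that start from two molecules, taken from a public data set and computed anew, share this pattern of bonds. Membership goes by the changing bonds and by which of them share an atom, not by what else the molecules bear; the largest member has 9 non-hydrogen atoms. On the left stands a hydrazone of acetaldehyde: C6 bears a methyl group and one hydrogen and is doubly bonded to N7, and N7 carries an amino group. Its partner is a hemiaminal, whose C2 bears a methyl group, a hydroxyl group, the hydrogen H2 and the amino nitrogen N1; N1 carries H1 and a second hydrogen. H2 passes from C2 to C6: C2-H2 breaks and H2-C6 forms. H1 passes from N1 to N7: N1-H1 breaks and H1-N7 forms. C2-N1 rises to a double bond, and C6-N7 drops to a single bond. At the saddle point the reacting atoms C2, H2, C6, N7, H1 and N1 form a ring of six atoms. The products are acetimidic acid, in which N1 now bears one hydrogen and C2 a methyl group and a hydroxyl group beside the new double bond, and ethylhydrazine, in which C6 now bears two hydrogens and a methyl group and N7 bears the former H1 and the amino group. Counted from the separated molecules: electronic energies, gas phase, geometries from B3LYP-D3(BJ)/def2-SVP throughout. The barrier of this step: 41.4 kcal/mol at M06-2X/def2-TZVP; 41.7 kcal/mol at ωB97M-V/def2-TZVP; the move, +0.3 kcal/mol. Eight of ten of the 33 steps of its class computed alike show a move between -0.1 kcal/mol and +1.4 kcal/mol, with a median of +0.9 kcal/mol: this step lies inside that span. The class's median move, +0.9 kcal/mol, is smaller than the allowance, so it is the allowance that counts; take the barrier at M06-2X/def2-TZVP of a next step computed alike and add the median of its class; the barrier at ωB97M-V/def2-TZVP should lie within 1.0 kcal/mol of that: of the steps counted, eight of ten or more bear that out. Two distances for this step: 0.3 kcal/mol between its barriers at M06-2X/def2-TZVP and at ωB97M-V/def2-TZVP as they stand, 0.6 kcal/mol once the median is added (42.3 kcal/mol): the latter is within the allowance; on this step the median added makes the miss larger, not smaller. The 33 steps counted include this step.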